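The structures in `O=[C:1]=[C:2](F)F.CC(=O)OCC[C:9]#[CH:6]>>CC(=O)OCC[C:9]1=[CH:6][C:1](=O)[C:2]1(F)F` already place the groups around the reacting carbons. C2 bears two fluorine atoms. C1 is double-bonded to oxygen as well as to C2, and it bears no further group. On the other molecule, C6 carries one hydrogen, and C9 carries a chain of two methylene groups that ends at the oxygen of an acetate ester. Partner A is `O=[C:1]=[C:2](F)F`, which bears C1 and C2, and partner B is `[CH:6]#[C:9]CCOC(C)=O`, which bears C6 and C9. The step drawn here, read from left to right, is a [2+2] cycloaddition of a ketene with an alkyne to a cyclobutenone.

Two bonds form: C2-C9 and C1-C6. Fluorine-bearing C2 meets chain-bearing C9, and the carbonyl carbon C1 meets C6. C2-C1 drops to a single bond, and C6-C9 drops to a double bond. The drawn product holds a four-membered ring. What remains open cannot be read from the drawing. Do the two new bonds take shape at one pace? Where does the saddle point lie between the two ends of the path? Which partner gives electrons, and what does it cost to bend each one into shape?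

The optimised saddle point has 2.81 Å for C2-C9 and 1.98 Å for C1-C6 at the transition state. For comparison, the finished ring has a C2-C9 distance of 1.52 Å at the product end of the path and a C1-C6 distance of 1.49 Å. The bond orders are of Wiberg's kind, in the IAO basis and the charges are IAO charges, at B3LYP-D3(BJ)/def2-SVP. How far has each new bond come in those terms? C1-C6 has made 33% of its change in bond order at the transition state, and C2-C9 has made 7% of its change in bond order. Along the path C2-C9 lags behind C1-C6. The path runs in two stages through a single transition state, with no minimum between them. The two old multiple bonds appear in the same structure as C2-C1 with a bond order of 1.52 at the transition state and C6-C9 with a bond order of 2.49. On average the two forming bonds stand at 20% of their change in bond order. The transition state is early.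

Now the electrons. Between the two molecules, partner B has given up 0.22 e of charge at the transition state, and partner A has taken up 0.22 e of charge at the transition state. Among the frontier orbitals, the gap from the HOMO of partner B to the LUMO of partner A at B3LYP-D3(BJ)/def2-SVP, 4.7 eV, is smaller than the gap from the HOMO of partner A to the LUMO of partner B at B3LYP-D3(BJ)/def2-SVP, 6.8 eV.

The remaining questions concern energies. Unless something else is named, barriers are counted from the complex of the two partners and given in free energy (harmonic, 1 M), in the gas phase, at ωB97M-V/def2-TZVP//B3LYP-D3(BJ)/def2-SVP. What does the bending cost each partner? In the calculation, the electronic distortion energy of partner B at B3LYP-D3(BJ)/def2-SVP in the gas phase, 3.5 kcal/mol, is smaller than that of partner A, 14.0 kcal/mol. Set against that cost stands an electronic interaction energy of -18.1 kcal/mol between the two distorted partners at the transition state at B3LYP-D3(BJ)/def2-SVP in the gas phase.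

How high, then, is the climb to the saddle point? The calculation gives an 11.5 kcal/mol barrier at ωB97M-V/def2-TZVP//B3LYP-D3(BJ)/def2-SVP in the gas phase, in free energy (harmonic, 1 M), above the complex of the two partners. Where does the step end once the ring has closed? The path finishes with a reaction energy of -62.1 kcal/mol at ωB97M-V/def2-TZVP//B3LYP-D3(BJ)/def2-SVP in the gas phase, in free energy (harmonic, 1 M), between the minima at the two ends of the path.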